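In `COC(=O)[C@@H:5]([CH3:3])[S@:7](C)=[O:6]>>COC(=O)[CH:5]=[CH2:3].C[S:7][OH:6]` the bonds to be made and broken are three: H3-O6 forms, while H3-C3 and C5-S7 break. As drawn, from left to right, this step is a sulfoxide syn elimination. The reactant, `COC(=O)[C@@H:5]([CH3:3])[S@:7](C)=[O:6]`, is methyl propanoate carrying a methylsulfinyl group on the carbon next to the ester carbonyl. That carbon is C5. It bears the ester group, one hydrogen, the methyl carbon C3 and the sulfur S7, and its configuration is specified in the drawing. S7 carries three substituents, C5, a methyl group and the oxygen O6, and its configuration is specified as well. C3 is a plain methyl carbon, and H3 is one of its three hydrogens. The atoms C3, C5, S7 and O6 form an unbranched chain in the drawing, with H3 on one end of it and the oxygen that receives H3 on the other. Donor carbon and receiving oxygen belong to one molecule, and no outside base or acid appears in the reaction as drawn. The ester group and the methyl group on sulfur stand apart from the change: no bond to either is among those listed above. C3-C5 rises to a double bond. Two molecules emerge. `[CH2:3]=[CH:5]C(=O)OC` is methyl acrylate, and the double bond C3-C5 is what is new in it: C5 now bears the ester group and one hydrogen, C3 two hydrogens. `C[S:7][OH:6]` is methanesulfenic acid, in which S7 bears the methyl group and O6, drawn with a single sulfur-oxygen bond, and O6 bears the former H3. Counted from the reactant at its lowest located minimum: electronic energies, gas phase, geometries from B3LYP-D3(BJ)/def2-SVP throughout. +6.5 kcal/mol: by so much this step's barrier moves from B3LYP-D3(BJ)/def2-SVP, 18.6 kcal/mol, to B3LYP-D3(BJ)/def2-TZVP, 25.1 kcal/mol. The class's own record, 48 steps computed alike: a median move of +6.5 kcal/mol, eight of ten from +5.8 kcal/mol to +7.3 kcal/mol: this step lies inside that span. The barrier at B3LYP-D3(BJ)/def2-SVP with the class's median added came within 0.8 kcal/mol of the barrier at B3LYP-D3(BJ)/def2-TZVP in eight of ten or more of these steps: allow for as much on a next step of the class. On this step itself 18.6 kcal/mol with the median added gives 25.1 kcal/mol, 0.0 kcal/mol from the 25.1 kcal/mol at B3LYP-D3(BJ)/def2-TZVP: within that allowance; without the median added the miss is 6.5 kcal/mol; this step is itself among the 48 steps counted. This step's barrier is better taken from ωB97M-V/def2-TZVP, which on the same geometries gives 32.5 kcal/mol.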